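`Clc1cccc(CC[S@@H+:3][SiH2-:4])c1>>Clc1cccc(CC[S:3][SiH3:4])c1`

`C1CCC(CC[S@@H+:3][SiH2-:4])C1>>C1CCC(CC[S:3][SiH3:4])C1`

Read from left to right, both reactions drawn here are of one class: each is a shift of a hydrogen from sulfur to silicon in the Lewis adduct of a silylene with a single thiol molecule, the second half of the insertion into the S-H bond, computed in the gas phase.

One group is all that separates the 3-chlorophenyl member from the cyclopentyl member: the ring at the end of the carbon chain. In the 3-chlorophenyl member that ring is a benzene ring with a chlorine atom meta to the chain; in the cyclopentyl member it is a saturated five-membered ring of carbons, tied to the chain through one ring carbon. Everything else in the two drawings is the same. Each reactant has a sulfur, S3, with three bonds: to the chain, to the hydrogen H3 and to the silicon Si4, which carries two other hydrogens. S3 is drawn with a positive formal charge and Si4 with a negative one. In both reactions the S3-H3 bond breaks and the Si4-H3 bond forms. The changed group stands two methylene carbons away from S3, so it sits on no atom that gains or loses a bond, and next to none. In each product S3 has two bonds, to the chain and to Si4, while Si4 carries three hydrogens, and neither atom bears a formal charge.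

For either member a barrier is the height above the reactant at its lowest located minimum; every barrier below is an electronic energy in the gas phase; no lower barrier is named where the two lie within 1.0 kcal/mol; each structure is the one optimised at B3LYP-D3(BJ)/def2-SVP, whatever the level of its energy.

At M06-2X/def2-TZVP, the 3-chlorophenyl member has a barrier of 19.1 kcal/mol and the cyclopentyl member one of 18.1 kcal/mol: 1.0 kcal/mol apart, and so too close to call.

The 3-chlorophenyl member's barrier stands at 20.5 kcal/mol and the cyclopentyl member's at 19.2 kcal/mol at ωB97M-V/def2-TZVP, a gap of 1.3 kcal/mol with the cyclopentyl member as the lower.

From M06-2X/def2-TZVP to ωB97M-V/def2-TZVP the 3-chlorophenyl member's barrier moves by +1.4 kcal/mol and the cyclopentyl member's by +1.1 kcal/mol; taken as the cyclopentyl member's barrier less the 3-chlorophenyl member's, the gap is -1.0 kcal/mol at M06-2X/def2-TZVP and -1.3 kcal/mol at ωB97M-V/def2-TZVP, a move of 0.3 kcal/mol.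

Over 123 counted pairs, made of 117 reactions of this class, the same change of level moves a barrier by 1.1 kcal/mol in the median and a pair's gap by 0.1 kcal/mol, sizes without sign; eight of ten gaps move by 0.3 kcal/mol or less; of the 61 pairs with a called gap at M06-2X/def2-TZVP the order is the same at ωB97M-V/def2-TZVP for 57, the other way round for none and too close to call for 4; this pair is one of those counted.

With a further pair of the class in view, the gap at ωB97M-V/def2-TZVP is estimated as the gap at M06-2X/def2-TZVP, plus or minus 0.3 kcal/mol in eight cases of ten; a single barrier is another matter: its median move, 1.1 kcal/mol, is at least twice the gap's, 0.1 kcal/mol; the 0.3 kcal/mol comes from the spread of the gaps' moves and says nothing of the error of either level.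

Worked on this pair: a move of 0.3 kcal/mol, within the allowance of 0.3 kcal/mol; at M06-2X/def2-TZVP the two are too close to call; at ωB97M-V/def2-TZVP the cyclopentyl member has the lower barrier.

How often such an estimate holds was counted on some computed cases of the class; for further cases it may hold less often.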